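The question: how high is the barrier of the step `COC(=O)C[C:4]1=[CH:9][CH2:1]S[CH2:3]1>>COC(=O)C[c:4]1[cH:9][cH:1]s[cH:3]1.[H][H]`, and how far does that number differ from one level of theory to the next?

The ring as drawn has five members: sulfur, C1, C9, C4 and C3. C1 and C3 are the two ring carbons bonded to sulfur, and each carries two hydrogens; H1 on C1 and H3 on C3 are the reacting ones. C4 carries a methylene group that ends in the methyl ester, and C4 is joined to C9 by the one double bond of the ring.

As drawn, from left to right, this step is a loss of dihydrogen from a five-membered ring (a 1,4-elimination across the ring). H1-H3 forms, while H1-C1 and C3-H3 break. C1-C9 rises to a double bond, C4-C3 rises to a double bond, and C9-C4 drops to a single bond.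

The saddle point of this step and the minima on both sides were optimised at B3LYP-D3(BJ)/def2-SVP, and each other level is a single point on those geometries. What barrier does each level give for this saddle point? What reaction energy does each give? And how far does each barrier stand from that of the geometry's own level?

The level is B3LYP-D3(BJ)/def2-SVP in the gas phase, the energies are given in electronic energy and a barrier is counted from the reactant at its lowest located minimum, unless something else is named. The geometry's own level gives a barrier of 60.6 kcal/mol at B3LYP-D3(BJ)/def2-SVP in the gas phase, in electronic energy, above the reactant at its lowest located minimum. Stripped of the dispersion term, the energies on those geometries give a barrier of 63.5 kcal/mol at B3LYP/def2-SVP//B3LYP-D3(BJ)/def2-SVP in the gas phase, in electronic energy, above the reactant at its lowest located minimum. A second basis set, with the dispersion term kept, yields a barrier of 60.6 kcal/mol at B3LYP-D3(BJ)/def2-TZVP//B3LYP-D3(BJ)/def2-SVP in the gas phase, in electronic energy, above the reactant at its lowest located minimum. Another functional on this basis set brings a barrier of 64.8 kcal/mol at M06-2X/def2-TZVP//B3LYP-D3(BJ)/def2-SVP in the gas phase, in electronic energy, above the reactant at its lowest located minimum. A further functional on the same basis set brings a barrier of 65.4 kcal/mol at ωB97X-D/def2-TZVP//B3LYP-D3(BJ)/def2-SVP in the gas phase, in electronic energy, above the reactant at its lowest located minimum. That functional on a third basis set comes to a barrier of 66.6 kcal/mol at ωB97X-D/6-311+G(d,p)//B3LYP-D3(BJ)/def2-SVP in the gas phase, in electronic energy, above the reactant at its lowest located minimum.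

Now the reaction energies, in the same order of levels. The geometry's own level has a 16.3 kcal/mol reaction energy at B3LYP-D3(BJ)/def2-SVP in the gas phase, in electronic energy, between the separate, relaxed molecules of the two sides. Stripped of the dispersion term, the energies on the same geometries give a 15.0 kcal/mol reaction energy at B3LYP/def2-SVP//B3LYP-D3(BJ)/def2-SVP in the gas phase, in electronic energy, between the separate, relaxed molecules of the two sides. The second basis set, with the dispersion term kept, brings a 13.3 kcal/mol reaction energy at B3LYP-D3(BJ)/def2-TZVP//B3LYP-D3(BJ)/def2-SVP in the gas phase, in electronic energy, between the separate, relaxed molecules of the two sides. The next functional on this basis set brings a 14.9 kcal/mol reaction energy at M06-2X/def2-TZVP//B3LYP-D3(BJ)/def2-SVP in the gas phase, in electronic energy, between the separate, relaxed molecules of the two sides. The one after it gives a 17.0 kcal/mol reaction energy at ωB97X-D/def2-TZVP//B3LYP-D3(BJ)/def2-SVP in the gas phase, in electronic energy, between the separate, relaxed molecules of the two sides. On the third basis set, the calculation arrives at a 19.6 kcal/mol reaction energy at ωB97X-D/6-311+G(d,p)//B3LYP-D3(BJ)/def2-SVP in the gas phase, in electronic energy, between the separate, relaxed molecules of the two sides.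

What remains is the distance of each barrier from the geometry's own level, and the dispersion term comes first. At B3LYP-D3(BJ)/def2-SVP, in electronic energy, the D3(BJ) dispersion term lowers the barrier, counted from the reactant at its lowest located minimum, by 2.9 kcal/mol. For the second basis set, set against B3LYP-D3(BJ)/def2-SVP, B3LYP-D3(BJ)/def2-TZVP//B3LYP-D3(BJ)/def2-SVP moves the barrier, counted from the reactant at its lowest located minimum, by 0.0 kcal/mol: the two values count as about the same; both barriers are in electronic energy in the gas phase. Turning to the next functional, set against B3LYP-D3(BJ)/def2-SVP, M06-2X/def2-TZVP//B3LYP-D3(BJ)/def2-SVP raises the barrier, counted from the reactant at its lowest located minimum, by 4.2 kcal/mol; both barriers are in electronic energy in the gas phase. For the one after it, set against B3LYP-D3(BJ)/def2-SVP, ωB97X-D/def2-TZVP//B3LYP-D3(BJ)/def2-SVP raises the barrier, counted from the reactant at its lowest located minimum, by 4.8 kcal/mol; both barriers are in electronic energy in the gas phase. On the third basis set, set against B3LYP-D3(BJ)/def2-SVP, ωB97X-D/6-311+G(d,p)//B3LYP-D3(BJ)/def2-SVP raises the barrier, counted from the reactant at its lowest located minimum, by 6.0 kcal/mol; both barriers are in electronic energy in the gas phase.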